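`O=c1o[cH:5][cH:4][cH:9][cH:7]1.c1csc([CH:6]=[CH2:2])c1>>O=C1O[C@@H:5]2[CH:4]=[CH:9][C@H:7]1[C@@H:6](c1cccs1)[CH2:2]2`

`O=c1o[cH:5][cH:4][cH:9][cH:7]1.C1CC1[CH:6]=[CH2:2]>>O=C1O[C@@H:5]2[CH:4]=[CH:9][C@H:7]1[C@@H:6](C1CC1)[CH2:2]2`

The two reactions drawn here belong to one class: read from left to right, each is a Diels-Alder reaction of a 2-pyrone with an alkene.

Same in both: the pyrone, a ring of carbons closed by an oxygen, with a carbonyl carbon next to that oxygen. Its diene runs C7, C9, C4, C5, where C7 sits next to the carbonyl carbon and C5 next to the ring oxygen. Also the same: the alkene unit, C6 double-bonded to C2, with C2 a methylene end and C6 holding a hydrogen plus the group. Two bonds form in both reactions, C7-C6 and C5-C2. No bond breaks as drawn. C7-C9 drops to a single bond, C4-C5 drops to a single bond, C6-C2 drops to a single bond, and C9-C4 rises to a double bond. The change is the group on C6, an atom that gains a bond. In the 2-thienyl member that group is a thiophene ring joined through the carbon next to sulfur; in the cyclopropyl member it is a saturated all-carbon ring. Both products are bridged bicyclic lactones: C5 and C7 are the bridgeheads, linked by the ester unit, by C4 and C9, and by C2 and C6. The group stays on C6, next to bridgehead C7.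

At 1.0 kcal/mol or less a gap counts as too close to call; the two barriers have the same kind of zero: the separated molecules; all barriers here are electronic energies in the gas phase; the energies at both levels rest on the geometries optimised at B3LYP-D3(BJ)/def2-SVP.

At B3LYP-D3(BJ)/def2-SVP the barrier is 13.1 kcal/mol for the 2-thienyl member and 16.4 kcal/mol for the cyclopropyl member: the two lie 3.3 kcal/mol apart, and the 2-thienyl member has the lower barrier.

The barriers at ωB97M-V/def2-TZVP are 19.2 kcal/mol for the 2-thienyl member and 20.4 kcal/mol for the cyclopropyl member; the 2-thienyl member's is the lower by 1.2 kcal/mol.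

The barriers move by +6.1 kcal/mol for the 2-thienyl member and by +4.0 kcal/mol for the cyclopropyl member between B3LYP-D3(BJ)/def2-SVP and ωB97M-V/def2-TZVP; the gap, the cyclopropyl member's barrier less the 2-thienyl member's, goes from +3.3 kcal/mol to +1.2 kcal/mol: a move of 2.1 kcal/mol.

With 178 pairs of 125 reactions of this class counted, barriers move by 4.4 kcal/mol in the median, gaps by 0.5 kcal/mol, each taken without its sign; in eight of ten pairs the gap moves by 1.1 kcal/mol at most; counted over the 128 pairs whose gap is called at B3LYP-D3(BJ)/def2-SVP: the same order at ωB97M-V/def2-TZVP in 114, the other order in 1, too close to call in 13; this pair is among those counted.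

Where a further pair of the class comes in, carry the gap over from B3LYP-D3(BJ)/def2-SVP to ωB97M-V/def2-TZVP unchanged and allow 1.1 kcal/mol, which covers eight cases of ten; a barrier by itself moves by 4.4 kcal/mol in the median, at least twice as far as a gap (0.5 kcal/mol); these numbers leave aside how near either level comes to the truth.

Here the gap moves by 2.1 kcal/mol, which is beyond the allowance of 1.1 kcal/mol; the order of the two holds, with the 2-thienyl member the lower at B3LYP-D3(BJ)/def2-SVP as at ωB97M-V/def2-TZVP.

How often such an estimate holds was counted on some computed cases of the class; for further cases it may hold less often.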